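Notes to self on this hydrogen shift, starting from the drawing. The reactant `COC1C[N:2](C)[CH2:8]1` is a four-membered ring holding one nitrogen. N2 carries a methyl group and sits between two ring methylene carbons; C8 is one of them. The other neighbour of C8 in the ring is the carbon that bears the methoxy group. H8 is one of the hydrogens on C8, and C8 is bonded directly to N2.

In the product `CO[C@@H]1C[NH+:2](C)[CH-:8]1` the hydrogen has moved over to the neighbouring atom. C8-H8 breaks and N2-H8 forms. N2 is now drawn with a formal positive charge and C8 with a formal negative charge, so the two charges are drawn on adjacent ring atoms. The ring skeleton itself is drawn unchanged, and so are the methyl and methoxy groups.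

At the saddle point the reacting atoms N2, H8 and C8 form a ring of three atoms. This ring belongs to the saddle point only.

Convention for everything below: the level is B3LYP-D3(BJ)/def2-SVP in the gas phase and the energies are given in electronic energy, unless something else is named; a barrier is counted from the minimum at the reactant end of the path. The saddle point and the minima on both sides were optimised at that level, and every other level is a single point on those structures.

Questions to keep open while reading on. How high is the barrier for pushing H8 across one bond? What does each of the other levels give for it? How much does the number move against the level of the geometries?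

Barriers, one level after another: keeping the structures of the saddle point and of the minima on both sides as B3LYP-D3(BJ)/def2-SVP gave them, the barrier in electronic energy above the minimum at the reactant end of the path in the gas phase is 76.3 kcal/mol at B3LYP-D3(BJ)/def2-SVP, 76.6 kcal/mol at B3LYP/def2-SVP, 76.0 kcal/mol at M06-2X/def2-TZVP and 75.1 kcal/mol at ωB97M-V/def2-TZVP.

Reaction energies get their own paragraph. At the level of the geometries the calculation gives a 54.2 kcal/mol reaction energy in electronic energy between the minima at the two ends of the path at B3LYP-D3(BJ)/def2-SVP in the gas phase. Next comes a 55.4 kcal/mol reaction energy in electronic energy between the minima at the two ends of the path at B3LYP/def2-SVP//B3LYP-D3(BJ)/def2-SVP in the gas phase. Then the calculation gives a 51.7 kcal/mol reaction energy in electronic energy between the minima at the two ends of the path at M06-2X/def2-TZVP//B3LYP-D3(BJ)/def2-SVP in the gas phase. The remaining level gives a 51.4 kcal/mol reaction energy in electronic energy between the minima at the two ends of the path at ωB97M-V/def2-TZVP//B3LYP-D3(BJ)/def2-SVP in the gas phase.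

Now the shifts of the barrier, same order of levels. As the calculation has it, in electronic energy in the gas phase, the change from B3LYP-D3(BJ)/def2-SVP to B3LYP/def2-SVP//B3LYP-D3(BJ)/def2-SVP moves the barrier, counted from the minimum at the reactant end of the path, by 0.3 kcal/mol, which counts as about the same. Going on, in electronic energy in the gas phase, the change from B3LYP-D3(BJ)/def2-SVP to M06-2X/def2-TZVP//B3LYP-D3(BJ)/def2-SVP moves the barrier, counted from the minimum at the reactant end of the path, by 0.3 kcal/mol, which counts as about the same. Finally, in electronic energy in the gas phase, the change from B3LYP-D3(BJ)/def2-SVP to ωB97M-V/def2-TZVP//B3LYP-D3(BJ)/def2-SVP lowers the barrier, counted from the minimum at the reactant end of the path, by 1.2 kcal/mol.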